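Let us start with what is drawn. On one side we have acetic acid, `C[C:9](=O)[OH:8]`. Its acyl carbon C9 carries a methyl group, a carbonyl oxygen and the hydroxyl oxygen O8. On the other side we have formic acid, `O[CH:6]=[O:5]`. Its carbon C6 carries a hydrogen, a hydroxyl group and the carbonyl oxygen O5. The product is `C[C:9](=O)[O:5][CH:6](O)[OH:8]`, in which C9 is bonded to O5, and C6 holds two hydroxyl groups, one of them built on O8.

So we can list what must happen. O8-C6 forms. C9-O5 forms. C9-O8 breaks. C6-O5, drawn double in formic acid, drops to a single bond. No hydrogen changes its place. The four reacting atoms C9, O5, C6 and O8 close a ring of four atoms at the transition state.

What would one expect from the drawing alone? The forecaster reasoned that a carbonyl oxygen would be a weak nucleophile and that O8 would have to leave C9 with no proton to help it. It reasoned that the hydroxyl group on C6 would make that carbon a poorer electrophile. The forecaster therefore expected an expensive step, costlier than a proton-assisted addition. On the sequence, the forecaster mistook C9 for the better electrophile, though its methyl group makes it a poorer one than C6, and so thought that O5 should attach to C9 before O8 reaches C6. It reasoned that this attack would weaken the bond from C9 to O8 and would free O8 to swing over. The forecaster expected a transition state midway in the reorganisation, and it expected a path in two recognisable stages through that single transition state.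

Now we walk the path, and we need conventions before we do: what follows is electronic energy at B3LYP-D3(BJ)/def2-SVP in the gas phase wherever nothing else is named, with each barrier counted from the complex of the two partners. Likewise, bond orders are Wiberg bond orders in the IAO basis.

How high is the top of the climb? The calculation gives a barrier of 59.1 kcal/mol in electronic energy above the complex of the two partners at B3LYP-D3(BJ)/def2-SVP in the gas phase. Beside it, on the same geometries, stands a barrier of 56.4 kcal/mol in electronic energy above the complex of the two partners at ωB97M-V/def2-TZVP//B3LYP-D3(BJ)/def2-SVP in the gas phase. On the height, the blind forecast of 42.0 kcal/mol for the barrier in electronic energy above the complex of the two partners at B3LYP-D3(BJ)/def2-SVP in the gas phase came out 17.1 kcal/mol too low.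

Where does that top lie? Along our coordinate, the transition state lies at 31% of the stretch of the path in which the bonds change. On the position, the blind forecast that the transition state would be central holds: judged by how far the bond changes have come, the transition state is central.

Next we look at the middle of the stretch and ask where O8 stands between its two carbons, and how O5 stands to C9. According to the calculation, 50% into the stretch of the path in which the bonds change, the electronic energy at B3LYP-D3(BJ)/def2-SVP in the gas phase stands at 40.4 kcal/mol above the complex of the two partners; O8-C6 is 1.45 Å long (bond order 0.88), C9-O5 is 1.52 Å long (0.78), C9-O8 is 2.03 Å long (0.15).

Then we go to the product end and look at the same three contacts once more. There the calculation gives this arrangement: 99% into that stretch the energy stands at 22.4 kcal/mol; O8-C6 is 1.39 Å long (bond order 0.99), C9-O5 is 1.37 Å long (1.01), C9-O8 is 2.63 Å long (0.01).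

Two questions remain on the whiteboard. On the sequence of the two new bonds, the blind forecast that C9-O5 would change before O8-C6 along the path has the numbers leaning against it: in the middle of the stretch they put O8-C6 ahead, though not by enough on every measure for a firm call. On the shape of the path, the forecast that the path would run in two stages does not hold: the path runs in one stage.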